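Which bonds have to be made and broken in `N=[CH2:1].C[NH:9][CH:8]=O>>[H]/N=[CH:1]/[NH:9]C.O=[CH2:8]`, and how much weight can I put on a single computed barrier for it?

C8-H1 forms, N9-C1 forms, C1-H1 breaks and N9-C8 breaks. A carbon-hydrogen bond forms, a carbon-nitrogen bond forms, a carbon-hydrogen bond breaks and a carbon-nitrogen bond breaks: this step and the other members of its class, steps that start from two molecules, taken from a public data set and computed anew, share this pattern of bonds. Of a structure only the changing bonds, and which of them have an atom in common, decide on membership; 9 non-hydrogen atoms is the largest member's size.

Take the two molecules one at a time. The first is methanimine, an imine in which C1 carries two hydrogens, H1 and one other, and a double bond to a nitrogen that bears one hydrogen of its own. The second is formamide with a methyl group on its nitrogen. Its carbon C8 carries a double bond to oxygen, one hydrogen and a single bond to N9, and N9 bears the methyl group and one hydrogen. Both molecules are neutral as drawn. Two atoms change partners: H1 passes from C1 to C8, and N9 passes from C8 to C1. At the saddle point C1, H1, C8 and N9 are the ring of four reacting atoms. The products are a formamidine, in which C1 now bears N9 beside the double-bonded nitrogen and one hydrogen, and formaldehyde, in which C8 now bears the former H1 beside its own hydrogen and its oxygen.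

Electronic energies in the gas phase, barriers from the separated molecules; both levels on geometries from B3LYP-D3(BJ)/def2-SVP. At B3LYP/def2-SVP this step's barrier is 66.0 kcal/mol, at B3LYP-D3(BJ)/def2-SVP 61.2 kcal/mol: a move by -4.8 kcal/mol. The 60 steps of its class computed alike show -6.4 kcal/mol in the median for that change, eight of ten between -8.8 kcal/mol and -4.9 kcal/mol: this step lies over the upper end of that span. What to allow for on a next step of this class computed alike: 2.4 kcal/mol around the barrier at B3LYP/def2-SVP with the class's median added, as in eight of ten or more of these steps. With nothing added this step's barrier at B3LYP/def2-SVP lies 4.8 kcal/mol from the one at B3LYP-D3(BJ)/def2-SVP; the class's median brings it to 59.6 kcal/mol, which is 1.6 kcal/mol off: within the allowance; that allowance is the span's longer side from the median: a step can lie beyond the end nearer the median and within the allowance. This step is itself among the 60 steps counted.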